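Here is the step as drawn, and I want you to read the groups on the ring before anything else: `CO[C@H:7]1[C:5](=O)[CH:6]=[C:4]1OC(C)(C)C>>CO/[CH:7]=[C:4](/OC(C)(C)C)[CH:6]=[C:5]=O`. What sits where on the left? C7 carries a methoxy group and one hydrogen, and it is drawn as a stereocentre. Its neighbours in the ring are C5, the carbonyl carbon, and C4, which carries the tert-butoxy group. C4 shares the ring double bond with C6, and C6 bears one hydrogen and closes the four-membered ring at C5.

What has changed on the right? C5-C7 breaks, and the ring is gone. C5-C6 rises to a double bond, C4-C7 rises to a double bond, and C6-C4 drops to a single bond. You now have an open chain, with C7 at one end and the carbonyl oxygen on C5 at the other, and both ether groups stay on their carbons.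

As drawn, from left to right, this step is an electrocyclic ring opening of a cyclobutenone to a vinylketene.

The reactant, the saddle point and the product were optimised at B3LYP-D3(BJ)/def2-SVP in the gas phase, and every other level here is a single point on those geometries. How high is the barrier at the geometry's own level? How far does the number shift with another basis set, and how far with another functional as well?

Barriers are counted from the reactant at its lowest located minimum; unless something else is named they are given in electronic energy, in the gas phase, at B3LYP-D3(BJ)/def2-SVP. Start at home, where the calculation has a barrier in electronic energy above the reactant at its lowest located minimum at B3LYP-D3(BJ)/def2-SVP in the gas phase that comes to 34.5 kcal/mol. For the two sides of the arrow, this step has a reaction energy in electronic energy between the separate, relaxed molecules of the two sides at B3LYP-D3(BJ)/def2-SVP in the gas phase that comes to 4.1 kcal/mol.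

Now take the basis set: here the step has a barrier in electronic energy above the reactant at its lowest located minimum at B3LYP-D3(BJ)/def2-TZVP//B3LYP-D3(BJ)/def2-SVP in the gas phase that comes to 31.5 kcal/mol. Its two sides are separated by a reaction energy in electronic energy between the separate, relaxed molecules of the two sides at B3LYP-D3(BJ)/def2-TZVP//B3LYP-D3(BJ)/def2-SVP in the gas phase that comes to 2.2 kcal/mol. What is the shift? Set against B3LYP-D3(BJ)/def2-SVP, B3LYP-D3(BJ)/def2-TZVP//B3LYP-D3(BJ)/def2-SVP lowers the barrier, counted from the reactant at its lowest located minimum, by 3.0 kcal/mol, both in electronic energy in the gas phase.

Last, take the functional as well: the step now shows a barrier in electronic energy above the reactant at its lowest located minimum at PBE0-D3(BJ)/def2-TZVP//B3LYP-D3(BJ)/def2-SVP in the gas phase that comes to 34.7 kcal/mol. Between its two sides you find a reaction energy in electronic energy between the separate, relaxed molecules of the two sides at PBE0-D3(BJ)/def2-TZVP//B3LYP-D3(BJ)/def2-SVP in the gas phase that comes to 7.6 kcal/mol. And the shift this time? Set against B3LYP-D3(BJ)/def2-SVP, PBE0-D3(BJ)/def2-TZVP//B3LYP-D3(BJ)/def2-SVP moves the barrier, counted from the reactant at its lowest located minimum, by 0.2 kcal/mol, which counts as about the same, both in electronic energy in the gas phase.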